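Given the step `CO[C:10]1=[CH:11][C@@H:6]2[O:8][C:5](=O)[C@H:7]1[C:1](C)=[C:2]2OC>>CO[c:10]1[cH:11][cH:6][c:2](OC)[c:1](C)[cH:7]1.O=[C:5]=[O:8]`, the forecaster pictured carbon dioxide lifting away from a bridged lactone and leaving its six ring carbons behind as a benzene ring. As drawn, from left to right, this step is a retro-Diels-Alder loss of carbon dioxide from the bicyclic adduct of a 2-pyrone and an alkyne.

The drawing can be read atom by atom. In the reactant C5 carries the carbonyl oxygen and is joined to C7 and to O8, and O8 is joined to C6, so the lactone bridge spans C7 and C6. The ring bonds C10-C11 and C1-C2 are drawn double. Methoxy groups stand on C10 and C2, and a methyl group stands on C1. Two bonds break, C7-C5 and C6-O8. C5 and O8 leave in carbon dioxide, and C1, C2, C6, C7, C10 and C11 remain as the ring of the product.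

The forecaster judged the driving force to be very strong because a benzene ring and carbon dioxide would both form. It reasoned that so strong a push should place the transition state early, with the breaking bonds stretched only modestly. An early transition state should keep the barrier down, the forecaster concluded. The forecaster assumed that C6-O8 would be the weaker of the two bonds. Both bonds were expected to reach similar distances at the transition state, with C7-C5 stretched slightly less relative to its own normal length.

The calculation locates the saddle point, with a single imaginary frequency of 480i cm-1. For the carbon-carbon bond, the optimised structures show a C7-C5 distance of 1.55 Å at the reactant end of the path and a C7-C5 distance of 1.69 Å at the transition state. The forecast of 2.10 Å for C7-C5 is 0.41 Å longer than the calculated value. The carbon-oxygen bond comes with a C6-O8 distance of 1.47 Å at the reactant end of the path and a C6-O8 distance of 1.95 Å at the transition state. The forecast of 2.05 Å for C6-O8 is 0.10 Å longer than the calculated value and counts as a hit.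

By bond order is meant the Wiberg bond order in the IAO basis, by charge the IAO charge, at B3LYP-D3(BJ)/def2-SVP. With that measure in hand, the question is how far each bond has travelled. At the saddle point, the bond order of C6-O8 at the transition state, 0.44, is smaller than that of C7-C5, 0.72. C7-C5 stands at 21% of its change in bond order at the transition state, and C6-O8 stands at 50% of its change in bond order. The two breaking bonds have made 36% of their change in bond order on average. The blind forecast that the transition state would be early holds: the transition state is early.

Now the sequence along the reaction coordinate. Along the path the bonds change in one stage, and along the path C7-C5 lags behind C6-O8. Turning to the motion across the saddle point, C7-C5 makes up 30% of the stretching of the two breaking bonds in the imaginary mode, and C6-O8 makes up 70% of the stretching of the two breaking bonds in the imaginary mode.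

The remaining ring bonds and the bridge complete the structure at the saddle point. The two ring bonds drawn double show a bond order of 1.55 for C10-C11 at the transition state and a bond order of 1.61 for C1-C2. Around C7 the calculation has a bond order of 1.06 for C7-C10 and a bond order of 1.05 for C7-C1. Around C6 the values are a bond order of 1.21 for C11-C6 and a bond order of 1.12 for C6-C2. The leaving fragment has a bond order of 1.37 for O8-C5. Charges on that fragment complete the account. C5 has a charge of 0.52 e on C5 at the reactant end of the path and a charge of 0.51 e on C5 at the transition state. O8 has a charge of -0.34 e on O8 at the reactant end of the path and a charge of -0.42 e on O8 at the transition state.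

Energy comes last. Barriers are counted from the minimum at the reactant end of the path; unless something else is named they are given in electronic energy, in the gas phase, at ωB97M-V/def2-TZVP//B3LYP-D3(BJ)/def2-SVP. Over the whole step the calculation arrives at a reaction energy in electronic energy between the minima at the two ends of the path at ωB97M-V/def2-TZVP//B3LYP-D3(BJ)/def2-SVP in the gas phase that comes to -45.9 kcal/mol. The climb to the transition state is a barrier in electronic energy above the minimum at the reactant end of the path at ωB97M-V/def2-TZVP//B3LYP-D3(BJ)/def2-SVP in the gas phase that comes to 17.8 kcal/mol. The blind forecast of 24.0 kcal/mol for the barrier in electronic energy above the minimum at the reactant end of the path at ωB97M-V/def2-TZVP//B3LYP-D3(BJ)/def2-SVP in the gas phase lies 6.2 kcal/mol over the calculated value.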